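`CC(=O)/[CH:6]=[N+:3](/C)[O-:9].c1cc(C[C:5]#[CH:4])co1>>CC(=O)[C@H:6]1[N:3](C)[O:9][C:5](Cc2ccoc2)=[CH:4]1`

`CC(=O)/[CH:6]=[N+:3](/C)[O-:9].COC(=O)CC[C:5]#[CH:4]>>COC(=O)CC[C:5]1=[CH:4][C@H:6](C(C)=O)[N:3](C)[O:9]1`

One class holds both reactions shown: taken from left to right as drawn, either one is a 1,3-dipolar cycloaddition of a nitrone to an alkyne.

The single change between the two structures is the group carried by the methylene carbon bonded to C5: a 3-furyl ring in the 3-furyl member, and a (methoxycarbonyl)methyl chain, which ends in a methyl ester, in the (methoxycarbonyl)methyl member. The left-hand side of each reaction holds two separate molecules. One of them, shared by both members, is the nitrone: C6 bears an acetyl group and a hydrogen and is doubly bonded to N3, N3 bears a methyl group and a formal positive charge, and O9, bonded to N3, bears a formal negative charge. The other is a terminal alkyne with the triple bond C4-C5: C4 bears a hydrogen, and C5 bears the methylene carbon with the changed group. The right-hand side holds one molecule, built on a five-membered ring of C6, N3, O9, C5 and C4. Two bonds are new in it, C6-C4 and O9-C5. C6-N3 drops to a single bond, and C4-C5 is a double bond on this side. The formal charges on N3 and O9 are gone. On both sides of each reaction, one methylene carbon lies between the changed group and C5.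

The four numbers rest on the structures optimised at B3LYP-D3(BJ)/def2-SVP; a difference of 1.0 kcal/mol or less is too close to call; above that, the lower reaction energy is the more negative or less positive one; the four reaction energies are electronic energies, computed for the gas phase; a reaction energy is, for both members, the difference between the separate, relaxed molecules of the two sides, left-hand side subtracted from right-hand side.

For the reaction energy at B3LYP/def2-SVP the calculation returns -42.4 kcal/mol for the 3-furyl member and -40.0 kcal/mol for the (methoxycarbonyl)methyl member: a difference of 2.4 kcal/mol, and the 3-furyl member lies lower.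

The reaction energies at B3LYP-D3(BJ)/def2-SVP are -49.8 kcal/mol (the 3-furyl member) and -50.7 kcal/mol (the (methoxycarbonyl)methyl member); with a difference of 0.9 kcal/mol no lower member is named.

Subtracting the 3-furyl member's reaction energy from the (methoxycarbonyl)methyl member's gives the energy of a formal exchange: the (methoxycarbonyl)methyl member's reaction forwards, the 3-furyl member's backwards.

Putting B3LYP-D3(BJ)/def2-SVP in place of B3LYP/def2-SVP shifts the 3-furyl member's reaction energy by -7.4 kcal/mol and the (methoxycarbonyl)methyl member's by -10.7 kcal/mol: the difference goes from +2.4 kcal/mol to -0.9 kcal/mol, a change of 3.3 kcal/mol.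

From 461 reactions of this class 482 pairs were formed and counted: signs aside, the median is 6.6 kcal/mol for a reaction energy's shift and 0.6 kcal/mol for a difference's change, and 1.2 kcal/mol bounds the change in eight pairs out of ten; a lower member is named at B3LYP/def2-SVP in 345 pairs; at B3LYP-D3(BJ)/def2-SVP that member stays lower in 291, gives way in 1, and the call is too close in 53; this pair is one of the pairs counted for the class.

For one more pair from the class, the difference at B3LYP-D3(BJ)/def2-SVP can be put equal to the one at B3LYP/def2-SVP, a rule that is off by 1.2 kcal/mol or less eight times out of ten; the ranking is kept in 291 of 345 ranked pairs; single reaction energies are shifted at least twice as much, 6.6 kcal/mol against 0.6 kcal/mol in the median; the accuracy of either level is not what these counts test.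

Held against that rule, this pair's difference changes by 3.3 kcal/mol, outside the rule's 1.2 kcal/mol; at B3LYP/def2-SVP the lower reaction energy belongs to the 3-furyl member; at B3LYP-D3(BJ)/def2-SVP the call is too close.

How often such an estimate holds was counted on some computed cases of the class; for further cases it may hold less often.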